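Take a look with me at the ring in `C[n:7]1[n:3][c:5](-c2cccc(Cl)c2)[o:2][c:6]1=O`. You have a five-membered ring: N7 carries a methyl group, C6 beside it carries the exocyclic oxygen, and C5 carries a meta-chlorophenyl group. Here is the step as drawn: `C[n:7]1[n:3][c:5](-c2cccc(Cl)c2)[o:2][c:6]1=O>>C[N-:7][N+:3]#[C:5]c1cccc(Cl)c1.O=[C:6]=[O:2]`. As drawn, from left to right, this step is a loss of carbon dioxide from a 1,3,4-oxadiazol-2(3H)-one to a nitrile imine. Which bonds have to go? C5-O2 breaks and N7-C6 breaks, so O2 and C6 leave with the exocyclic oxygen.

What would you expect from the structures alone? The forecaster reasoned that the ring must surrender its delocalization, and that this would be the main cost. It expected the aryl group on C5 to stabilize the nitrile imine somewhat. The forecaster judged that carbon dioxide would ease the energy balance, but that a nitrile imine would be a high-energy dipole. It concluded that the step should be clearly uphill in electronic energy. The forecaster inferred its barrier from the sustained strong heating that it assumed for such reactions.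

So how high is the saddle point? Energies are given in electronic energy at ωB97M-V/def2-TZVP//B3LYP-D3(BJ)/def2-SVP in the gas phase, unless something else is named, and a barrier is counted from the reactant at its lowest located minimum. The calculation puts the step at a barrier of 62.0 kcal/mol in electronic energy above the reactant at its lowest located minimum at ωB97M-V/def2-TZVP//B3LYP-D3(BJ)/def2-SVP in the gas phase. The blind forecast of 38.0 kcal/mol for the barrier in electronic energy above the reactant at its lowest located minimum at ωB97M-V/def2-TZVP//B3LYP-D3(BJ)/def2-SVP in the gas phase was 24.0 kcal/mol too low.

From where else can you count? The minimum at the reactant end of the path is a starting point of its own, and from it you get a barrier of 61.9 kcal/mol in electronic energy above the minimum at the reactant end of the path at ωB97M-V/def2-TZVP//B3LYP-D3(BJ)/def2-SVP in the gas phase.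

Now keep the geometries and change the method. Keeping the structures of the saddle point and of the minima on both sides as B3LYP-D3(BJ)/def2-SVP gave them, the barrier in electronic energy above the reactant at its lowest located minimum in the gas phase is 55.4 kcal/mol at B3LYP-D3(BJ)/def2-SVP, 60.0 kcal/mol at M06-2X/6-311+G(d,p), 61.6 kcal/mol at PBE0-D3(BJ)/def2-SVP, 60.2 kcal/mol at PBE0-D3(BJ)/def2-TZVP and 62.0 kcal/mol at ωB97M-V/def2-TZVP. What does each change come to, step by step? Set against B3LYP-D3(BJ)/def2-SVP, M06-2X/6-311+G(d,p)//B3LYP-D3(BJ)/def2-SVP raises the barrier, counted from the reactant at its lowest located minimum, by 4.6 kcal/mol, both in electronic energy in the gas phase, and set against B3LYP-D3(BJ)/def2-SVP, PBE0-D3(BJ)/def2-SVP//B3LYP-D3(BJ)/def2-SVP raises the barrier, counted from the reactant at its lowest located minimum, by 6.2 kcal/mol, both in electronic energy in the gas phase. A third comparison completes the set: set against B3LYP-D3(BJ)/def2-SVP, PBE0-D3(BJ)/def2-TZVP//B3LYP-D3(BJ)/def2-SVP raises the barrier, counted from the reactant at its lowest located minimum, by 4.8 kcal/mol, both in electronic energy in the gas phase.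

What happens when you surround the molecule with a continuum? Going from the gas phase to a conductor-like polarizable continuum model of acetonitrile at B3LYP-D3(BJ)/def2-SVP, in electronic energy, lowers the barrier, counted from the reactant at its lowest located minimum, by 3.6 kcal/mol, and going from the gas phase to the SMD (solvation model based on density) continuum model of acetonitrile at B3LYP-D3(BJ)/def2-SVP, in electronic energy, lowers the barrier, counted from the reactant at its lowest located minimum, by 2.9 kcal/mol. And with the other solvent? Going from the gas phase to a conductor-like polarizable continuum model of toluene at B3LYP-D3(BJ)/def2-SVP, in electronic energy, lowers the barrier, counted from the reactant at its lowest located minimum, by 1.8 kcal/mol, and going from the gas phase to the SMD (solvation model based on density) continuum model of toluene at B3LYP-D3(BJ)/def2-SVP, in electronic energy, lowers the barrier, counted from the reactant at its lowest located minimum, by 1.3 kcal/mol.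

Where does the step lead? The path closes with a 49.1 kcal/mol reaction energy in electronic energy between the minima at the two ends of the path at ωB97M-V/def2-TZVP//B3LYP-D3(BJ)/def2-SVP in the gas phase. The geometries' own method gives a 42.8 kcal/mol reaction energy in electronic energy between the minima at the two ends of the path at B3LYP-D3(BJ)/def2-SVP in the gas phase. The two sides show a 53.4 kcal/mol reaction energy in electronic energy between the separate, relaxed molecules of the two sides at ωB97M-V/def2-TZVP//B3LYP-D3(BJ)/def2-SVP in the gas phase. The blind forecast of 20.0 kcal/mol for the reaction energy in electronic energy between the separate, relaxed molecules of the two sides at ωB97M-V/def2-TZVP//B3LYP-D3(BJ)/def2-SVP in the gas phase was 33.4 kcal/mol too low.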